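On the board we have `CC(C)[C:5]#[N+:6][N-:4][C:8](C(C)(C)C)=[O:1]>>CC(C)[c:5]1[n:6][n:4][c:8](C(C)(C)C)[o:1]1`, and the one bond that has to be made is C5-O1. As drawn, no bond has to break outright. The drawing changes around the new bond in the same step: C8-O1 drops to a single bond, N4-C8 rises to a double bond, and C5-N6 goes from triple on the left to double on the right. The left side carries formal charges, plus on N6 and minus on N4; the right side carries none. C5 bears the isopropyl group and C8 the tert-butyl group, and neither group takes part in the drawn change. The structure on the right is a five-membered ring.

As drawn, from left to right, this step is a ring closure of an N-acyl nitrile imine to a 1,3,4-oxadiazole.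

Now we ask what we mean when we say "the barrier" of this step. From which point do we count? How far does the number move if we keep the geometries and change the level of theory? And what happens to it inside a continuum solvent?

Before any energy goes on the board, we fix our convention: unless something else is named, an energy here is an electronic energy at ωB97M-V/def2-TZVP on geometries from B3LYP-D3(BJ)/def2-SVP in the gas phase and a barrier is counted from the reactant at its lowest located minimum. On that footing, the calculation finds a barrier that comes to 4.4 kcal/mol above the reactant at its lowest located minimum, in electronic energy at ωB97M-V/def2-TZVP//B3LYP-D3(BJ)/def2-SVP in the gas phase.

We have one molecule here, with no partner to separate from. We can still start the count at the end of the path itself, and that route yields a barrier that comes to 4.4 kcal/mol above the minimum at the reactant end of the path, in electronic energy at ωB97M-V/def2-TZVP//B3LYP-D3(BJ)/def2-SVP in the gas phase.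

Next we hold the geometries still and change the method. On the geometries optimised at B3LYP-D3(BJ)/def2-SVP, the saddle point's and those of the minima on both sides, the barrier in electronic energy above the reactant at its lowest located minimum in the gas phase comes to 5.9 kcal/mol at B3LYP-D3(BJ)/def2-SVP, 6.9 kcal/mol at M06-2X/6-311+G(d,p), 6.4 kcal/mol at ωB97X-D/def2-SVP and 4.4 kcal/mol at ωB97M-V/def2-TZVP.

We take two of those values and compare each with the method that made the geometries. Set against B3LYP-D3(BJ)/def2-SVP, M06-2X/6-311+G(d,p)//B3LYP-D3(BJ)/def2-SVP moves the barrier, counted from the reactant at its lowest located minimum, by 1.0 kcal/mol: the two values count as about the same; both barriers are in electronic energy in the gas phase. Set against B3LYP-D3(BJ)/def2-SVP, ωB97X-D/def2-SVP//B3LYP-D3(BJ)/def2-SVP moves the barrier, counted from the reactant at its lowest located minimum, by 0.5 kcal/mol: the two values count as about the same; both barriers are in electronic energy in the gas phase.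

Last, we surround the molecule with a continuum. Going from the gas phase to a conductor-like polarizable continuum model of acetonitrile at B3LYP-D3(BJ)/def2-SVP, in electronic energy, raises the barrier, counted from the reactant at its lowest located minimum, by 1.3 kcal/mol. The second model of that solvent is next on the board: going from the gas phase to the SMD (solvation model based on density) continuum model of acetonitrile at B3LYP-D3(BJ)/def2-SVP, in electronic energy, raises the barrier, counted from the reactant at its lowest located minimum, by 1.4 kcal/mol. Then we turn to the other solvent. Going from the gas phase to a conductor-like polarizable continuum model of toluene at B3LYP-D3(BJ)/def2-SVP, in electronic energy, moves the barrier, counted from the reactant at its lowest located minimum, by 0.7 kcal/mol: the two values count as about the same. Once more, with the second model, going from the gas phase to the SMD (solvation model based on density) continuum model of toluene at B3LYP-D3(BJ)/def2-SVP, in electronic energy, raises the barrier, counted from the reactant at its lowest located minimum, by 1.3 kcal/mol.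

Where does the step lead? The step shows a reaction energy of -32.8 kcal/mol between the minima at the two ends of the path, in electronic energy at B3LYP-D3(BJ)/def2-SVP in the gas phase. It also shows a reaction energy of -41.5 kcal/mol between the minima at the two ends of the path, in electronic energy at ωB97M-V/def2-TZVP//B3LYP-D3(BJ)/def2-SVP in the gas phase.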